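`[cH:10]1[cH:7][n:3][n:5][cH:6][n:11]1.C[C:8]([N+](=O)[O-])=[CH2:1]>>C[C@@:8]1([N+](=O)[O-])[C@@H:7]2[CH:10]=[N:11][C@@H:6]([N:5]=[N:3]2)[CH2:1]1`

`[cH:10]1[cH:7][n:3][n:5][cH:6][n:11]1.C[C:8](C)=[CH2:1]>>C[C:8]1(C)[C@H:7]2[CH:10]=[N:11][C@H:6]([N:5]=[N:3]2)[CH2:1]1`

The pair shown is made of two reactions of a single class: each time, from left to right as drawn, a Diels-Alder reaction of an azine with an alkene or allene.

Both reactions start from the same azine, the six-membered ring of C10, C7, N3, N5, C6 and N11, and in both the alkene has a methylene end, C1, double-bonded to C8, which carries a methyl group. Left-hand side of each: azine and alkene as two separate molecules. Right-hand side of each: one bicyclic molecule with C6 and C7 as bridgeheads, joined by three two-atom bridges, N3-N5, C10-N11 and C8-C1. Two bonds are new on the right: C7-C8 forms and C6-C1 forms. C8-C1 drops to a single bond. In the old ring, C7-N3, N5-C6, C10-C7 and C6-N11 each drop to a single bond, while N3-N5 and C10-N11 each rise to a double bond. Nothing breaks outright: every pair of atoms bonded on the left is still bonded on the right. The one group that changes: the nitro member has a nitro group on C8, the methyl member a second methyl group there. In both it sits directly on an atom whose bonds change: on the left on the alkene carbon C8, on the right on C8 as a ring carbon bonded to C7 and C1.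

The same structures, those optimised at B3LYP-D3(BJ)/def2-SVP, are used at both levels; which member has the lower, that is the more negative, reaction energy is said only for differences above 1.0 kcal/mol; either member's reaction energy is a difference between the separate, relaxed molecules of the two sides: right-hand side less left-hand side; only the level changes; the reaction energies stay electronic and in the gas phase.

At M06-2X/def2-TZVP the nitro member shows a reaction energy of -16.1 kcal/mol, the methyl member one of -15.2 kcal/mol; neither is named as the lower, since 0.9 kcal/mol is too close to call.

The reaction energies at ωB97M-V/def2-TZVP are -19.2 kcal/mol (the nitro member) and -17.8 kcal/mol (the methyl member), so that the nitro member lies 1.4 kcal/mol lower.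

The difference, the methyl member's reaction energy less the nitro member's, is itself a reaction energy: that of a formal exchange, the methyl member's reaction run forwards and the nitro member's run backwards.

The nitro member's reaction energy shifts by -3.1 kcal/mol between M06-2X/def2-TZVP and ωB97M-V/def2-TZVP; the methyl member's shifts by -2.6 kcal/mol; the difference between the two changes by 0.5 kcal/mol, from +0.9 kcal/mol to +1.4 kcal/mol.

From 277 reactions of this class 319 pairs were formed and counted: a reaction energy shifts by 2.9 kcal/mol in the median, a difference by 0.3 kcal/mol (sizes only); eight in ten differences change by 0.7 kcal/mol at most; of 234 pairs with a lower member at M06-2X/def2-TZVP, that member is still the lower at ωB97M-V/def2-TZVP in 206, the other one in none, and the call is too close in 28; the pairs counted for the class include this pair.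

Looking ahead to the next pair of this class, estimate the difference at ωB97M-V/def2-TZVP by the one at M06-2X/def2-TZVP; eight times out of ten the two lie within 0.7 kcal/mol; the ranking is kept in 206 of 234 ranked pairs; one reaction energy alone shifts by 2.9 kcal/mol in the median, at least double the 0.3 kcal/mol of a difference; what is measured is the change of level, not the error of either level.

This pair's own difference changes by 0.5 kcal/mol between the two settings, within the rule's 0.7 kcal/mol; and a ranking is possible at ωB97M-V/def2-TZVP (the nitro member lower) but not at M06-2X/def2-TZVP.

How often such an estimate holds was counted on some computed cases of the class; for further cases it may hold less often.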